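`O[C:1]1([OH:2])CC[CH2:9]1.[N:7]#[N:4]`

Six atoms make up the ring at the saddle point of this step: C1, O2, H2, N4, N7 and C9. That claim needs the structures behind it: `O[C:1]1([OH:2])CC[CH2:9]1.[N:7]#[N:4]>>O[C:1](CC[CH2:9]/[N:7]=[N:4]\[H])=[O:2]`. C1 carries two hydroxyl groups and is a member of a four-membered carbon ring. The nitrogen molecule comes with N7 and N4 joined by a triple bond. Reading across the arrow, C9-C1 breaks and O2-H2 breaks, while C9-N7 forms and N4-H2 forms. C1-O2 rises to a double bond, and N7-N4 drops to a double bond. The carbon ring is open in the product, with a carboxylic acid group at C1 and the nitrogen chain on C9.

The saddle point and the minima on both sides were optimised at B3LYP-D3(BJ)/def2-SVP, and each other level here is a single point on those geometries. What has to be known now? How high does the saddle point stand above the separated molecules, and how far does that number differ from level to level? This barrier cannot be quoted without its level, so each level has to be asked for by name.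

Barriers are counted from the separated molecules; unless something else is named they are given in electronic energy, in the gas phase, at B3LYP-D3(BJ)/def2-SVP. The calculation gives a 63.2 kcal/mol barrier in electronic energy above the separated molecules at B3LYP-D3(BJ)/def2-SVP in the gas phase. What stands there once the level carries no dispersion term? On those geometries the answer is a 67.5 kcal/mol barrier in electronic energy above the separated molecules at B3LYP/def2-SVP//B3LYP-D3(BJ)/def2-SVP in the gas phase. The sceptic next asks for another functional with another basis set, and on the same geometries there comes an 81.3 kcal/mol barrier in electronic energy above the separated molecules at M06-2X/def2-TZVP//B3LYP-D3(BJ)/def2-SVP in the gas phase. One more level remains to be heard, and it returns an 82.0 kcal/mol barrier in electronic energy above the separated molecules at ωB97M-V/def2-TZVP//B3LYP-D3(BJ)/def2-SVP in the gas phase.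

Now comes the distance from the geometry's own level, beginning with the dispersion term. At B3LYP-D3(BJ)/def2-SVP, in electronic energy, the D3(BJ) dispersion term lowers the barrier, counted from the separated molecules, by 4.3 kcal/mol. What separates the third level from the geometry's own? Set against B3LYP-D3(BJ)/def2-SVP, M06-2X/def2-TZVP//B3LYP-D3(BJ)/def2-SVP raises the barrier, counted from the separated molecules, by 18.2 kcal/mol, both in electronic energy in the gas phase. And the remaining level? Set against B3LYP-D3(BJ)/def2-SVP, ωB97M-V/def2-TZVP//B3LYP-D3(BJ)/def2-SVP raises the barrier, counted from the separated molecules, by 18.8 kcal/mol, both in electronic energy in the gas phase.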